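Let us put the step on the board: `CCOC(c1[c:2]([O:4][C:7](C)(C)[CH:1]=[CH2:8])[cH:6][c:10]2-c1ccccc2)=O>>C1(=C2[C:10](=CC=CC=C2)[C@H:6]([CH2:8][CH:1]=[C:7](C)C)[C:2]1=[O:4])C(OCC)=O`. The reaction is the Claisen rearrangement of an allyl aryl ether.

On seeing these structures the forecaster pictured one concerted event. On the drawing O4 joins C2 to C7, C6 carries one hydrogen and stands between C2 and C10, and the vinyl carbons C1 and C8 stand on C7. In the product C8-C6 forms, C7-O4 breaks, the allyl double bond moves from C8-C1 to C1-C7, and O4 is a ketone oxygen on C2.

What height of barrier do we reach from the structures alone? The forecaster reasoned that three effects should bring the barrier below that of a plain phenyl allyl ether in the gas phase. The tertiary carbon C7 should give a weak carbon-oxygen bond, and the departing allyl fragment should carry partial positive charge well. The forecaster thought C6 strongly nucleophilic because it would lie on the electron-rich five-membered ring of an azulene. The oxygen donor should enhance this further. The ester group on the neighbouring ring carbon should stabilise the enolate-like charge developing on the oxygen side.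

Against these the forecaster argued that splayed exocyclic angles on the five-membered ring would make it harder for C6 and C8 to reach each other. The forecaster expected some loss of azulene delocalisation as well. Weighing these the forecaster judged the lowering effects the stronger of the two sets.

And the lengths? The forecaster expected a dissociative transition state with C7-O4 stretched because the tertiary allyl fragment would be stabilised. The new carbon-carbon bond should be long as well, and the splayed ring geometry should favour a long forming bond.

Now we turn to the calculation. The neural network potential OrbMol v2 yielded both geometries and energies. Counting starts at the starting minimum, in gas-phase electronic energy.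

We write the overall energy of the step on the board first: the calculation finds a reaction energy that comes to -7.1 kcal/mol from one end of the path to the other. For the climb itself we have a barrier that comes to 29.3 kcal/mol. The blind forecast of 27.0 kcal/mol for the barrier lies 2.3 kcal/mol under the calculated value. The path started from a single starting conformer.

Let us look at the bonds of the reacting atoms. Bond orders are of Wiberg's kind, by GFN2-xTB. For the two bonds drawn as changing, we find a C8-C6 bond order of 0.31 in the transition structure and a C7-O4 bond order of 0.32. On the ring side we read a C2-C6 bond order of 1.19, a C6-C10 bond order of 1.24 and an O4-C2 bond order of 1.45. On the allyl side there are a C1-C7 bond order of 1.33 and a C8-C1 bond order of 1.54.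

Distances come next, with the breaking bond on the left of the board. The optimised structures have C7-O4 at 1.46 Å at the start of the path and C7-O4 measuring 2.01 Å in the transition structure. The guess of 2.30 Å for C7-O4 is 0.29 Å longer than the calculated value.

That leaves the forming bond on the right of the board. Here we write down C8-C6 measuring 1.55 Å at the path's end and C8-C6 measuring 2.20 Å in the transition structure. The forecast of 2.45 Å for C8-C6 is 0.25 Å longer than the calculated value. The potential was fitted to ωB97M-V with def2-TZVPD. The energy of the saddle point was lowered by three tenths of a kcal/mol, a shift fitted to DFT on similar steps.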